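Which bonds change in `C[S:8]C(F)(F)F.O=[N+]([O-])c1cccc([C:2](=[O:7])[O:4][OH:5])c1>>C[S@@:8](C(F)(F)F)=[O:5].O=[N+]([O-])c1cccc([C:2]([OH:7])=[O:4])c1`, and what does its computed barrier say for a further reaction of the same class? The step drawn here, read from left to right, is an oxidation of a sulfide or thiophene at sulfur by a peracid. S8-O5 and H5-O7 have to be made, and O5-H5 and O5-O4 have to be broken: two bonds form, two bonds break, and C2-O7 and O4-C2 change their order as well.

The sulfide is `C[S:8]C(F)(F)F`. Its sulfur, S8, has two single bonds, one to a methyl group and one to a trifluoromethyl group, whose carbon carries three fluorine atoms. S8 bears no oxygen. The peracid is `[O:7]=[C:2]([O:4][OH:5])c1cccc([N+](=O)[O-])c1`, a benzene ring with a nitro group and, meta to it, the peracid group. The nitro group has a formal positive charge on nitrogen and a formal negative charge on one oxygen, and it holds none of the named atoms. In the peracid group, C2 is bonded to the ring, has a double bond to O7 and a single bond to O4. O4 is singly bonded to O5, and O5 bears H5. O7 and O5 are linked through C2 and O4.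

O5 is the oxygen that changes partners: O5-O4 breaks and S8-O5 forms. H5 changes partners as well: O5-H5 breaks and H5-O7 forms. In the same step, C2-O7 drops to a single bond and O4-C2 rises to a double bond. The new sulfoxide `C[S@:8](=[O:5])C(F)(F)F` has O5 doubly bonded to S8, which still bears its methyl and trifluoromethyl groups and is drawn with one configuration. The new carboxylic acid `[O:4]=[C:2]([OH:7])c1cccc([N+](=O)[O-])c1` has O4 as its doubly bonded oxygen and the former H5 on O7.

Both barriers count from the separated molecules, at B3LYP-D3(BJ)/def2-SVP, with geometries and harmonic frequencies of that level, as ideal gases at 298.15 K and 1 atm each; in this class two molecules meet at the saddle point. Added here are the changes in zero-point energy and thermal enthalpy and the entropy term, which is minus the temperature times the change in entropy. The barrier goes from 9.9 kcal/mol in electronic energy to 20.5 kcal/mol in free energy: by +10.6 kcal/mol. By itself the entropy term is +11.0 kcal/mol: two molecules that moved freely are one unit at the saddle point, and that motion is now vibration. 69 reactions of the class are counted: their median correction is +10.5 kcal/mol, and four of five run from +9.8 kcal/mol to +11.9 kcal/mol; here it lies inside that range. For a further reaction of the class: its electronic barrier plus 10.5 kcal/mol, margin 1.4 kcal/mol: enough in at least four of five counted reactions. For this reaction the sum is 20.4 kcal/mol, the computed barrier 20.5 kcal/mol: a gap of 0.1 kcal/mol, inside the margin.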